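The ring of reacting atoms at the saddle point of `C[C:4](=[O:1])[O:3][CH2:9][CH2:7]C1CCC1>>C[C:4]([OH:1])=[O:3].C1CC([CH:7]=[CH2:9])C1` has six members, in the sequence H7, O1, C4, O3, C9, C7. The step drawn here, read from left to right, is an ester pyrolysis (syn elimination of an acid from a carboxylic or carbonic ester). The reactant `C[C:4](=[O:1])[O:3][CH2:9][CH2:7]C1CCC1` is an acetate ester. Its carbonyl carbon C4 bears a methyl group, the carbonyl oxygen O1 and the ester oxygen O3. O3 carries a two-carbon chain, and the chain carbon bonded to O3 is the methylene carbon C9, which bears two hydrogens. The next carbon of the chain, C7, is also a methylene carbon: it bears H7, one further hydrogen and a cyclobutyl group. That group is a saturated four-membered carbon ring joined to C7 by a single bond, and none of its bonds stands among those that change. The methyl group on C4 likewise keeps all its bonds. On the oxygen side of the ring of reacting atoms, the H7-O1 bond forms, C4-O1 drops to a single bond and O3-C4 rises to a double bond. On the carbon side, the H7-C7 bond breaks, the C9-O3 bond breaks and C7-C9 rises to a double bond. Two neutral molecules result, and neither side of the drawn reaction carries a formal charge. One is acetic acid `C[C:4](=[O:3])[OH:1]`, with a new hydroxyl group at O1 and with O3 as its carbonyl oxygen. The other is vinylcyclobutane `[CH2:9]=[CH:7]C1CCC1`, in which C7 bears one hydrogen and the cyclobutyl group, and C9 is a terminal methylene carbon. Both barriers count from the reactant at its lowest located minimum, at B3LYP-D3(BJ)/def2-SVP in the gas phase, with geometries and harmonic frequencies of that level; in this class one molecule passes through the saddle point. Zero-point energy is what a molecule's vibrations keep at absolute zero; a barrier takes in its change from starting point to saddle point. In electronic energy 49.2 kcal/mol, with zero-point energy 44.2 kcal/mol: this reaction's correction comes to -5.0 kcal/mol. 208 reactions of the class are counted: their median correction is -4.7 kcal/mol, and four of five run from -5.1 kcal/mol to -4.2 kcal/mol. What to try on a further reaction of the class: take off 4.7 kcal/mol, allow a margin of 0.5 kcal/mol; at least four cases in five stayed inside that. Here: 44.5 kcal/mol with the median correction, 44.2 kcal/mol by the calculation: 0.3 kcal/mol apart, inside the margin.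

How often such an estimate holds was counted on some computed cases of the class; for further cases it may hold less often.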